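`C=CC[N+:9](=[CH2:2])[O-:3].CO[C:1]#[CH:5]>>C=CC[N:9]1[CH2:2][CH:5]=[C:1](OC)[O:3]1`

`C=CC[N+:9](=[CH2:2])[O-:3].C[C:1]#[CH:5]>>C=CC[N:9]1[CH2:2][CH:5]=[C:1](C)[O:3]1`

Read from left to right, both reactions drawn here are of one class: each is a 1,3-dipolar cycloaddition of a nitrone to an alkyne.

The methoxy member and the methyl member share one nitrone. It has an allyl group on N9, a methylene carbon, C2, double-bonded to N9, and an oxygen, O3, on N9. As drawn, N9 has the positive charge and O3 the negative one. The other reactant in each member is a terminal alkyne: C5 carries a hydrogen, C1 carries the group, and C1-C5 is the triple bond. Two bonds form in each member: C2-C5 joins the methylene carbon to the alkyne's hydrogen-bearing end, and O3-C1 joins the oxygen to the substituted alkyne carbon. No drawn bond breaks outright. C2-N9 drops to a single bond, and C5-C1 goes from triple to double. The allyl group plays no part in the drawn change, and its carbon-carbon double bond stands untouched in the product. The one group that is changed sits on C1: methoxy in the methoxy member, methyl in the methyl member. C1 is an atom that gains a bond: the group stands directly on a reacting atom. Each product is an uncharged ring of five atoms, running N9, C2, C5, C1, O3 and back to N9.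

The barriers are told at B3LYP-D3(BJ)/def2-SVP, in the gas phase, all of them; both kinds of energy are asked on one set of geometries, optimised at B3LYP-D3(BJ)/def2-SVP, with the harmonic frequencies from there; a gap is called only where it is larger than 1.0 kcal/mol; either member's barrier starts from the separated molecules; for the free energies every molecule counts as an ideal gas at 1 atm and 298.15 K; at the saddle point the two molecules move as one: of two molecules' translation and rotation only one molecule's is left, and the free energy counts that loss where the electronic energy does not.

The methoxy member's barrier stands at 5.0 kcal/mol and the methyl member's at 7.7 kcal/mol in electronic energy: the two lie 2.7 kcal/mol apart, and the methoxy member has the lower barrier.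

In free energy the barrier is 18.3 kcal/mol for the methoxy member and 20.2 kcal/mol for the methyl member, a gap of 1.9 kcal/mol with the methoxy member as the lower.

With the change of the kind of energy the methoxy member's barrier moves by +13.3 kcal/mol and the methyl member's by +12.5 kcal/mol; with its sign, as the methyl member's barrier less the methoxy member's, the gap reads +2.7 kcal/mol and then +1.9 kcal/mol: a move of 0.8 kcal/mol.

Across 264 counted pairs of 272 reactions in this class, by size, the median move is 13.4 kcal/mol for a barrier and 0.5 kcal/mol for a gap, and eight gaps of ten move by 0.9 kcal/mol or less; counted over the 181 pairs whose gap is called in electronic energy: the same order in free energy in 162, the other order in none, too close to call in 19; this pair is among those counted.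

If a further pair of this class is in question, the gap in electronic energy stands for the gap in free energy, give or take 0.9 kcal/mol in eight cases of ten; a barrier by itself moves by 13.4 kcal/mol in the median, at least twice as far as a gap (0.5 kcal/mol); these numbers are on the change of the kind of energy alone, not on how true the harmonic treatment is.

This pair's own move of the gap, 0.8 kcal/mol, lies within the 0.9 kcal/mol of eight in ten; the pair's order holds: the methoxy member has the lower barrier in electronic energy and in free energy.

How often such an estimate holds was counted on some computed cases of the class; for further cases it may hold less often.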